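Let us start with what the board shows before anyone computes anything. We draw the reaction for the cyanomethyl member: `C=C[C:9](C(=O)OC)=[N+:3]=[N-:4].N#CC[C:2]#[CH:8]>>C=C[C@@:9]1(C(=O)OC)[N:3]=[N:4][CH:8]=[C:2]1CC#N`. On the left stands the diazo compound, `C=C[C:9](=[N+:3]=[N-:4])C(=O)OC`, whose carbon C9 carries a vinyl group and the ester group, and whose terminal nitrogen is N4. Beside it stands the alkyne, `[CH:8]#[C:2]CC#N`, with the terminal carbon C8 and the inner carbon C2. Two bonds form, C9-C2 and N4-C8, so a ring closes that holds C9, N3, N4, C8 and C2.

Now the one change. C2 bears a cyanomethyl group in this member, a methylene with a cyano group on it. In the other member the same position bears a 3-furyl ring, as in `[CH:8]#[C:2]c1ccoc1`, joined to C2 through a ring carbon. The varied group therefore sits directly on an atom that gets a new bond.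

What would we expect from the drawings alone? The forecaster reasoned that the ester group made the diazo carbon poor in electrons. It reasoned that the filled orbital of the alkyne would count for a great deal. A 3-furyl ring on C2 should raise that orbital and should help C2 carry positive charge. A cyanomethyl group should pull electrons away inductively and should offer no conjugation. The forecaster concluded that the 3-furyl member would have the lower barrier, and it guessed a moderate gap.

We need energies now, and unless something else is named, barriers are counted from the separated molecules and given in electronic energy, in the gas phase, at ωB97M-V/def2-TZVP//B3LYP-D3(BJ)/def2-SVP. The blind forecast that the 3-furyl member would have the lower barrier does not hold: the barrier in electronic energy above the separated molecules at ωB97M-V/def2-TZVP//B3LYP-D3(BJ)/def2-SVP in the gas phase for the 3-furyl member, 21.4 kcal/mol, is higher than that for the cyanomethyl member, 19.1 kcal/mol. On the size of the gap, the blind forecast of 3.0 kcal/mol for the gap by which the 3-furyl member would lie below the other, both barriers taken in electronic energy above the separated molecules at ωB97M-V/def2-TZVP//B3LYP-D3(BJ)/def2-SVP in the gas phase, came out 5.3 kcal/mol too large. In the calculation, taking the cyanomethyl member as our reference, the barrier in electronic energy above the separated molecules at ωB97M-V/def2-TZVP//B3LYP-D3(BJ)/def2-SVP in the gas phase of the 3-furyl member lies 2.3 kcal/mol above that of the cyanomethyl member.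

Now we look at each transition state. Let us take the bonds one at a time, beginning with C9-C2 at the carbon that carries the varied group. In the optimised structures, C9-C2 at the transition state of the 3-furyl member, 2.40 Å, is longer than that bond at the transition state of the cyanomethyl member, 2.30 Å. Next we ask about the bond at the other end of the alkyne. At the terminal carbon, N4-C8 at the transition state of the cyanomethyl member, 2.12 Å, is longer than that bond at the transition state of the 3-furyl member, 2.02 Å.

For the question of how far each bond has come, bond orders are Wiberg bond orders in the IAO basis, at B3LYP-D3(BJ)/def2-SVP. At the transition state of the cyanomethyl member, N4-C8 and C9-C2 are about equally far along. Setting the two members side by side, the two members are about the same in the share of its change in bond order that C9-C2 has made and the share of its change in bond order that N4-C8 has made, all at the transition state.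

Where does the step end? The reaction energy in electronic energy between the separate, relaxed molecules of the two sides at ωB97M-V/def2-TZVP//B3LYP-D3(BJ)/def2-SVP in the gas phase for the cyanomethyl member, -44.7 kcal/mol, and that for the 3-furyl member, -45.3 kcal/mol, are about the same.

And the C9-C2 distance at the transition state: does it go along with the barrier here?

In this pair the lower barrier in electronic energy above the separated molecules at ωB97M-V/def2-TZVP//B3LYP-D3(BJ)/def2-SVP in the gas phase goes with the shorter C9-C2 distance at the transition state.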